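`COC(=O)[C:7]#[N+:1][N-:8]C.CCOC(=O)C[C:5]#[CH:9]`

Bonds to make: C7-C9 and N8-C5, in the step drawn as `COC(=O)[C:7]#[N+:1][N-:8]C.CCOC(=O)C[C:5]#[CH:9]>>CCOC(=O)C[c:5]1[n:8](C)[n:1][c:7](C(=O)OC)[cH:9]1`. As drawn, no bond has to break. As drawn, from left to right, this step is a 1,3-dipolar cycloaddition of a nitrile imine to an alkyne.

I read the partners off, atom by atom. In `C[N-:8][N+:1]#[C:7]C(=O)OC`, C7 carries the methyl ester group and is triple-bonded to N1. N1 is joined to N8, and N8 carries a methyl group. In `[CH:9]#[C:5]CC(=O)OCC`, C9 is the terminal carbon with its hydrogen. C5 is its neighbour in the triple bond, and C5 carries the methylene group that leads to the ethyl ester group. So C7 has to meet C9, and N8 has to meet C5.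

Now the other side. I count the ring of `CCOC(=O)C[c:5]1[cH:9][c:7](C(=O)OC)[n:1][n:8]1C`: five atoms. In that ring, C9 stands between C7 and C5, and it keeps its hydrogen. N1 stands between C7 and N8, and it gains no new partner. The methyl group stays on N8, the methyl ester group stays on C7, and the methylene group stays on C5. That settles the drawing, and I move on to the energies and the bond orders.

Unless something else is named, an energy here is an electronic energy at B3LYP-D3(BJ)/def2-SVP in the gas phase and a barrier is counted from the complex of the two partners. The bond orders are of Wiberg's kind, in the IAO basis.

How high is the climb? The calculation finds a barrier that comes to 11.7 kcal/mol in electronic energy above the complex of the two partners at B3LYP-D3(BJ)/def2-SVP in the gas phase. Beside it stands a barrier that comes to 13.7 kcal/mol in electronic energy above the complex of the two partners at ωB97M-V/def2-TZVP//B3LYP-D3(BJ)/def2-SVP in the gas phase.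

Where does the transition state lie? The transition state comes at 17% of the stretch of the path in which the bonds change.

How far have the two forming bonds come at that point? The two forming bonds have made 14% of their change in bond order at the transition state, on average: by that measure (under 40% early, over 60% late) it is early; where it lies on the way, in per cent of the stretch, is another measure.

Do they change together, or one after the other? Along the path C7-C9 changes before N8-C5.

Where does each new bond reach the middle of its change? C7-C9 reaches half of its change at 38% of the stretch of the path in which the bonds change, and N8-C5 reaches half of its change at 61% of that stretch.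

I keep my eye on C7 and C9, then on N8 and C5. At 49% of the stretch of the path in which the bonds change, the electronic energy at B3LYP-D3(BJ)/def2-SVP in the gas phase is 10.3 kcal/mol below the complex of the two partners, with C7-C9 at 1.69 Å (bond order 0.86), N8-C5 at 2.32 Å (0.47).

I stay with the same pair of bonds, C7-C9 and N8-C5. At 99% of that stretch the energy is -86.2 kcal/mol, with C7-C9 at 1.44 Å (bond order 1.26), N8-C5 at 1.49 Å (1.15).

From the point at 99% of that stretch the energy has 17.2 kcal/mol yet to fall to the minimum at the product end of the path. The whole step carries a -103.4 kcal/mol reaction energy in electronic energy between the minima at the two ends of the path at B3LYP-D3(BJ)/def2-SVP in the gas phase.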